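`C[C:3](C)=[CH:2][CH:7]=[O:8]`

The bonds at stake are C3-O8, C3-C2, C7-C2 and C7-O8, all within `C[C:3](C)=[CH:2][CH:7]=[O:8]>>C[C:3]1(C)[O:8][CH:7]=[CH:2]1`. In this step a carbon-oxygen bond forms, a carbon-carbon single bond becomes a double bond, a carbon-carbon double bond becomes a single bond and a carbon-oxygen double bond becomes a single bond; the steps of its class, steps that start from one molecule, taken from a public data set and computed anew, all share this pattern of bonds between the same elements. In the steps of one class the same bonds change and the same ones share an atom; the members have at most 9 non-hydrogen atoms. The reactant is an open-chain unsaturated aldehyde of five carbons. C7 is the aldehyde carbon: it carries one hydrogen, a double bond to the oxygen O8 and a single bond to C2. C2 carries one hydrogen and a double bond to C3, and C3 carries two methyl groups. The atoms C3, C2, C7 and O8 make an unbroken chain with a double bond at each end, and its two end atoms are the pair that must join. C3-O8 is the new bond. C3-C2 drops to a single bond, C7-O8 drops to a single bond, and C7-C2 rises to a double bond. At the saddle point the reacting atoms form a ring of four atoms. The product is an oxete, a four-membered ring of three carbons and one oxygen. In it C3 is a saturated ring carbon bearing two methyl groups, O8 is an ether oxygen between C3 and C7, and C2 and C7 each bear one hydrogen on the new double bond. Electronic energies in the gas phase, barriers from the minimum at the reactant end of the path; both levels on geometries from B3LYP-D3(BJ)/def2-SVP. 52.0 kcal/mol at M06-2X/def2-TZVP, 49.2 kcal/mol at ωB97M-V/def2-TZVP: this step's barrier moves by -2.8 kcal/mol between the two. Of its class 123 steps are computed alike: for them that move has a median of -2.5 kcal/mol, and eight of ten lie between -3.0 kcal/mol and -2.0 kcal/mol: this step lies inside that span. What carries over to a next step computed alike is the barrier at M06-2X/def2-TZVP plus the class's median, with an allowance of 0.5 kcal/mol, as an estimate of the barrier at ωB97M-V/def2-TZVP: eight of ten or more of the counted steps lay inside. Two distances for this step: 2.8 kcal/mol between its barriers at M06-2X/def2-TZVP and at ωB97M-V/def2-TZVP as they stand, 0.3 kcal/mol once the median is added (49.5 kcal/mol): the latter is within the allowance. This step is itself among the 123 steps counted.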